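The bonds to be made and broken are read from the reaction as drawn: `C[C:5]1=[CH:3][C:4](=O)[C@H:9]1C1CCCC1>>C/[C:5]([CH:3]=[C:4]=O)=[CH:9]/C1CCCC1`. One bond breaks, C4-C9, and no bond forms between atoms that were apart. Three other bonds change order: C4-C3 rises to a double bond, C5-C9 rises to a double bond, and C3-C5 drops to a single bond. The reactant is a cyclobutenone, a four-membered ring that holds a ketone carbonyl and one carbon-carbon double bond, with a methyl group on one alkene carbon and a cyclopentyl group on the saturated carbon. C4 is the carbonyl carbon, C3 the alkene carbon with a hydrogen, C5 the alkene carbon with the methyl group, and C9 the saturated carbon with a hydrogen and the cyclopentyl group. Reactant and product are isomers: nothing enters or leaves. In curved arrows the step takes two electron pairs: the pair of C4-C9 moves into C5-C9, and the double-bond pair of C3-C5 moves into C4-C3. The carbon-oxygen double bond stays as drawn, and so do the methyl group and the cyclopentyl ring. The product is an open chain at these atoms, running from the oxygen through C4, C3 and C5 to C9. C4 carries two double bonds, one to oxygen and one to C3. That unit is a ketene, and with the alkene attached the product is a vinylketene. C9 is a stereocentre in the reactant. In the product it is an alkene carbon, and the stereocentre is gone. The product as drawn has a defined geometry at C5-C9: the methyl group on C5 and the cyclopentyl group on C9 stand on opposite sides of that double bond.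

No structure was relaxed in a solvent: each number there rests on single points at the gas-phase geometries and is set against the gas phase; energies are electronic, at B3LYP-D3(BJ)/def2-SVP, the barrier counted from the minimum at the reactant end of the path; 0.5 kcal/mol or less counts as about the same. For the opening of the ring at C4-C9, the calculation gives a barrier of 29.4 kcal/mol in the gas phase. In acetonitrile the conductor-like model raises the barrier by 1.9 kcal/mol and SMD raises it by 2.0 kcal/mol. In toluene the conductor-like model raises the barrier by 1.0 kcal/mol and SMD raises it by 1.2 kcal/mol. In the conductor-like model the barrier comes out 0.9 kcal/mol higher in acetonitrile than in toluene. The charges are IAO charges. The labelled atoms are, as drawn, the ring carbons C3, C4, C5 and C9, and the bonds that change at them are C4-C9, which breaks, C4-C3 and C5-C9, which rise to double bonds, and C3-C5, which drops to a single bond. The labelled atoms bear 0.17 e more charge, whatever its sign, at the transition state than at the reactant end of the path. Of every 100 steps computed alike whose labelled atoms bear over 0.10 e more charge, signs aside, at the transition state, acetonitrile in the conductor-like model lowers the barrier in 64, leaves it about the same in 20 and raises it in 16: this step is one of the 16 with the higher barrier; in SMD acetonitrile raises this step's barrier.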